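The bonds to be made and broken stand in `C[C:4](N[NH:8][C:9](=O)O)=[O:1]>>C[C:4]1([O:1][C:9](=O)O)N[NH:8]1`: N8-C4 and C9-O1 form, N8-C9 breaks, and C4-O1 drops to a single bond. What is called its class here: steps of two public data sets, computed anew, whose bonds form, break and change in order between the same elements and in the same pattern as this one's.

What is the reactant? It is an open chain. The carbonyl carbon C4 carries a methyl group, a double bond to O1 and a single bond to a nitrogen that has no label and bears one hydrogen. That nitrogen is bonded to N8, which also bears one hydrogen, and N8 is bonded to C9. C9 is the carbon of a carboxylic acid group, with a double bond to one oxygen and a single bond to a hydroxyl oxygen. The two nitrogens link the carbonyl group at one end of the chain to the acid group at the other.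

How far apart are the atoms that become bonded? N8 lies two bonds from C4, through the unlabelled nitrogen. C9 and O1 lie four bonds apart along the chain.

Do any other bonds take part? The bond from C4 to the methyl group stands on neither side of the change, and neither do the bonds from C9 to its two unlabelled oxygens. No bond to hydrogen changes: N8 and the unlabelled nitrogen each keep theirs.

What do the reacting atoms form at the saddle point? N8, C4, O1 and C9 form a ring of four atoms.

What is new in the product? A ring of three atoms closes, made of C4, N8 and the unlabelled nitrogen. C4 now bears the methyl group, O1 and both ring nitrogens, and O1 bridges C4 and C9.

Electronic energies in the gas phase, barriers from the minimum at the reactant end of the path; both levels on geometries from B3LYP-D3(BJ)/def2-SVP. The barrier of this step: 71.6 kcal/mol at M06-2X/def2-TZVP; 71.5 kcal/mol at ωB97M-V/def2-TZVP; the move, -0.1 kcal/mol. Of its class 96 steps are computed alike: for them that move has a median of -0.6 kcal/mol, and eight of ten lie between -2.4 kcal/mol and +0.5 kcal/mol: this step lies inside that span. The barrier at M06-2X/def2-TZVP with the class's median added came within 1.8 kcal/mol of the barrier at ωB97M-V/def2-TZVP in eight of ten or more of these steps: allow for as much on a next step of the class. For this step too the sum came within the allowance: 71.0 kcal/mol, 0.5 kcal/mol from its barrier at ωB97M-V/def2-TZVP; with nothing added the two barriers lie 0.1 kcal/mol apart; this step is itself among the 96 steps counted.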